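Let us start with what stands on the board. The starting structure `[H]/N=[c:7]1\[n:3][c:1](C)[c:2]1=O` is a ring of four atoms: C1, C2, C7 and N3. C1 bears a methyl group, C2 bears a carbonyl oxygen outside the ring, and C7 bears an imine group outside the ring with one hydrogen on its nitrogen. N3 sits between C1 and C7 and carries no substituent.

From here we can draw two ways out. On path 1 a single ring bond, C2-C7, breaks. The chain stays in one molecule, `C[C:1]([N:3]=[C:7]=N)=[C:2]=O`, with a ketene at C2 and a carbodiimide around C7. On path 2 two ring bonds go: C2-C1 breaks and C7-N3 breaks. That leaves two molecules, `C[C:1]#[N:3]` and `N=[C:7]=[C:2]=O`.

What would one say with nothing but these drawings? The forecaster reasoned that the opening on path 1 stretches only one sigma bond. It reasoned that the electrons could move largely within the ring plane with the help of the lone pairs on the heteroatoms, so that the usual twisting of a ring opening would not be needed. It thought that the methyl group would help the ketene carbon as it forms. For path 2 the forecaster pictured an awkward splitting of the ring, in which two bonds should stretch through a twisted arrangement of high energy. It judged that the nitrile fragment would be very stable, but that its partner would not be especially so. The forecaster argued that breaking the two bonds one by one would again cost more than the single opening. The forecaster expected that path 1 would have the lower barrier by a clear margin.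

Before any energy goes on the board, our convention: energies are given in electronic energy at ωB97M-V/def2-TZVP//B3LYP-D3(BJ)/def2-SVP in the gas phase, unless something else is named, and a barrier is counted from the minimum at the reactant end of the path. On the question of which barrier lies where, the blind forecast that path 1 would have the lower barrier holds: the barrier in electronic energy above the minimum at the reactant end of the path at ωB97M-V/def2-TZVP//B3LYP-D3(BJ)/def2-SVP in the gas phase on path 2, 52.3 kcal/mol, is higher than that on path 1, 40.7 kcal/mol. The blind forecast of 12.0 kcal/mol for the gap by which path 1 would lie below the other, both barriers taken in electronic energy above the minimum at the reactant end of the path at ωB97M-V/def2-TZVP//B3LYP-D3(BJ)/def2-SVP in the gas phase, came out 0.4 kcal/mol too large, which counts as a hit.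

Now we follow each path to its saddle point, where the reacting atoms form a ring of four atoms in both cases. A note on terms: bond orders are Wiberg bond orders in the IAO basis and charges are IAO charges, at B3LYP-D3(BJ)/def2-SVP. The optimised structure has a C2-C7 distance of 2.11 Å at the transition state of path 1. On the other route we find C2-C1 at 1.88 Å and C7-N3 at 2.49 Å at the transition state of path 2, and at the transition state of path 2, C7-N3 is further along than C2-C1. As for where the saddle points lie along the way, the transition state is late in both paths.

What about the carbonyl carbon, which both routes involve? In the calculation the charge on C2 at the transition state of path 1, 0.28 e, and that at the transition state of path 2, 0.27 e, are about the same.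

Next we look at the far ends of the two routes: the reaction energy in electronic energy between the minima at the two ends of the path at ωB97M-V/def2-TZVP//B3LYP-D3(BJ)/def2-SVP in the gas phase on path 2, 33.6 kcal/mol, is higher than that on path 1, 4.0 kcal/mol.

That brings us to the verdict. Computed side by side, the barrier in electronic energy above the minimum at the reactant end of the path at ωB97M-V/def2-TZVP//B3LYP-D3(BJ)/def2-SVP in the gas phase of path 2 lies 11.6 kcal/mol above that of path 1, and path 1 is favoured over path 2, of the paths computed.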